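A: The forecaster thought first of the empty p orbital on boron.

B: On which structures?

A: This step: `C[Si](C)(C)/[CH:2]=[CH:9]\[CH2:6][B:7](C)C>>C[Si](C)(C)[C@@H:2]([B:7](C)C)[CH:9]=[CH2:6]`. The step drawn here, read from left to right, is a 1,3-borotropic shift of an allylboron compound.

B: What can be read off the drawing?

A: B7 sits on C6 on the left and on C2 on the right, and a trimethylsilyl group stands on C2 on both sides. B7-C6 breaks and B7-C2 forms. C9-C2 drops to a single bond, and C6-C9 rises to a double bond. Boron carries two methyl groups throughout.

B: What did that empty orbital suggest?

A: The forecaster reasoned that boron would bridge C2 and C6 in a compact cyclic transition state. It reasoned that the allyl fragment would carry partial negative charge there.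

B: And the silyl group?

A: The forecaster expected it to stabilize that charge and to bring the barrier down relative to an allyl boron compound without silicon.

B: What shape came from all this?

A: The forecaster judged reactant and product to be of similar stability, so the transition state should be central. B7-C2 was expected to be slightly longer than B7-C6, and both should lie beyond a normal boron-carbon single bond.

B: Now the calculation. What does it count from?

A: What follows is electronic energy at ωB97X-D/def2-TZVP on geometries from B3LYP-D3(BJ)/def2-SVP in the gas phase wherever nothing else is named, with each barrier counted from the reactant at its lowest located minimum.

B: Does a continuum of solvent shift the climb?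

A: Going from the gas phase to the SMD (solvation model based on density) continuum model of acetonitrile at B3LYP-D3(BJ)/def2-SVP, in electronic energy, moves the barrier, counted from the reactant at its lowest located minimum, by 0.1 kcal/mol, which counts as about the same. Going from the gas phase to the SMD (solvation model based on density) continuum model of toluene at B3LYP-D3(BJ)/def2-SVP, in electronic energy, moves the barrier, counted from the reactant at its lowest located minimum, by 0.1 kcal/mol, which counts as about the same.

B: And how high is the climb across the methods?

A: On the geometries optimised at B3LYP-D3(BJ)/def2-SVP, the saddle point's and those of the minima on both sides, the barrier in electronic energy above the reactant at its lowest located minimum in the gas phase comes to 15.4 kcal/mol at B3LYP-D3(BJ)/def2-SVP, 15.4 kcal/mol at B3LYP-D3(BJ)/6-31G(d), 13.0 kcal/mol at ωB97M-V/def2-TZVP, 14.6 kcal/mol at ωB97X-D/6-311+G(d,p) and 14.3 kcal/mol at ωB97X-D/def2-TZVP. The blind forecast of 14.0 kcal/mol for the barrier in electronic energy above the reactant at its lowest located minimum at ωB97X-D/def2-TZVP//B3LYP-D3(BJ)/def2-SVP in the gas phase was 0.3 kcal/mol too low, which counts as a hit.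

B: What separates the two ends of the step?

A: The calculation arrives at a -4.3 kcal/mol reaction energy in electronic energy between the separate, relaxed molecules of the two sides at ωB97X-D/def2-TZVP//B3LYP-D3(BJ)/def2-SVP in the gas phase. At this level the product lies further below the reactant than the forecast of similar stability suggested.

B: What marks the saddle point?

A: The optimised structure has a single imaginary frequency of 249i cm-1.

B: Take the new bond next.

A: The path ends with B7-C2 measuring 1.57 Å at the product end of the path. The saddle point has B7-C2 measuring 1.92 Å at the transition state. The forecast of 2.20 Å for B7-C2 was 0.28 Å too long.

B: And the bond that goes?

A: The path starts with B7-C6 measuring 1.59 Å at the reactant end of the path. The saddle point has B7-C6 measuring 1.78 Å at the transition state. The forecast of 2.12 Å for B7-C6 was 0.34 Å too long.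

B: How far have the bonds come at that point?

A: Bond orders are Wiberg bond orders in the IAO basis and charges are IAO charges, at B3LYP-D3(BJ)/def2-SVP. The saddle point carries a B7-C2 bond order of 0.53 at the transition state and a B7-C6 bond order of 0.63. Between the carbons it carries a C6-C9 bond order of 1.23 and a C9-C2 bond order of 1.31.

B: As progress along the path?

A: B7-C2 has covered 49% of the way to its product bond order, and B7-C6 has covered 35% of the way to its product bond order. The two forming and breaking bonds have made 42% of their change in bond order on average.

B: And in the motion across the saddle point?

A: Of the stretching of the two forming and breaking bonds in the imaginary mode, B7-C2 makes up 72%. The calculation adds a synchronicity of 0.83 at the transition state.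

B: So what is the look of this saddle point?

A: The blind forecast that the transition state would be central holds: this is a central transition state.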